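Exam question: in `CO[C:2]1=[CH:5][CH:7]=[CH:6]C1.O=C[CH:3]=[CH2:1]>>CO[C@@:2]12C[C@@H:6]([CH:7]=[CH:5]1)[CH2:1][C@@H:3]2C=O`, which bonds have to be made and broken between the labelled atoms, and what does the calculation give for this step?

As drawn, from left to right, this step is a Diels-Alder reaction.

Two bonds have to be made: C2-C3 and C6-C1. No pair of bonded atoms parts. C2-C5 drops to a single bond, C7-C6 drops to a single bond, and C3-C1 drops to a single bond. C5-C7 rises to a double bond. On the left stand two molecules. The diene is a cyclopentadiene: a ring of five carbons in which a methylene group links C2 and C6, with a methoxy group on C2. The dienophile is propenal, with the formyl group on C3 and C1 as its methylene end. On the right stands one molecule, a bicyclic aldehyde with seven ring carbons. C2 and C6 are its bridgeheads, joined by three bridges: the methylene group of the former ring, a two-carbon bridge through C5 and C7, and a two-carbon bridge through C3 and C1. The new bond C2-C3 places the formyl-bearing C3 beside the methoxy-bearing C2. C6 carries one hydrogen, C1 two and C3 one. The drawing fixes the configuration at C2, C3 and C6.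

Each reaction energy is taken between the separate, relaxed molecules of the two sides; the energies are electronic, in the gas phase; the geometries come from B3LYP-D3(BJ)/def2-SVP and stay the same at both levels.

This step's reaction energy reads -23.6 kcal/mol at B3LYP-D3(BJ)/def2-SVP and -16.1 kcal/mol at B3LYP-D3(BJ)/def2-TZVP: the reaction energy shifts by +7.5 kcal/mol.

For this class (4,069 counted steps), the median shift is +7.6 kcal/mol and eight of ten fall between +5.0 kcal/mol and +8.9 kcal/mol; among those counted, this step lies inside that span.

With a further step of this class in hand, the estimate of the reaction energy at B3LYP-D3(BJ)/def2-TZVP is the value at B3LYP-D3(BJ)/def2-SVP plus 7.6 kcal/mol, allowing 2.6 kcal/mol, as far as that span reaches from the median; the margin is on the shift between the two levels alone, not on how accurate either level is.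

For this step the rule yields -23.6 kcal/mol plus 7.6 kcal/mol, that is -16.0 kcal/mol; the calculation at B3LYP-D3(BJ)/def2-TZVP has -16.1 kcal/mol, 0.1 kcal/mol away, inside the margin. This step's reaction energy is better taken from ωB97M-V/def2-TZVP, which on the same geometries gives -26.6 kcal/mol.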